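`CC[Se:9]C.CC(C)[C:5](=[O:7])[O:6][OH:3]`

Which moves first here, O3-O6 or O3-H3? I start from the drawing: `CC[Se:9]C.CC(C)[C:5](=[O:7])[O:6][OH:3]>>CC[Se@:9](C)=[O:3].CC(C)[C:5]([OH:7])=[O:6]`. As drawn, from left to right, this step is an oxidation of a selenide to the selenoxide by a peracid. Partner A is `CC[Se:9]C`, which bears Se9, and partner B is `CC(C)[C:5](=[O:7])[O:6][OH:3]`, which bears O3, C5, O6, O7 and H3.

I read the changes off the structures. Se9 carries an ethyl group and a methyl group, and it picks up O3, so Se9-O3 forms. O3 parts from O6, so O3-O6 breaks. H3 starts on O3 and ends on O7, so O3-H3 breaks and H3-O7 forms. That makes two bonds formed and two broken. C5 carries an isopropyl group. At C5, C5-O7 drops to a single bond and O6-C5 rises to a double bond.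

Three things are open. Does the hydrogen travel in a separate event? How far has each bond come at the saddle point? What does each partner pay?

I settle the shape of the path now. The path has a single stage. One note for what comes: charges are IAO charges and bond orders are Wiberg bond orders in the IAO basis, at B3LYP-D3(BJ)/def2-SVP.

I go to the saddle point. The optimised structure has 2.33 Å for Se9-O3 and 1.74 Å for H3-O7 and 0.99 Å for O3-H3 and 1.77 Å for O3-O6 at the transition state. The path starts with O3-O6 measuring 1.43 Å at the reactant end of the path. How far has each bond come? Se9-O3 has covered 32% of the way to its product bond order at the transition state. O3-O6 has covered 41% of the way to its product bond order. The hydrogen is next. O3-H3 has covered 1% of the way to its product bond order, and H3-O7 has covered 10% of the way to its product bond order. Now my opening question. Along the path O3-O6 changes before O3-H3. Where does the saddle point lie? The transition state is early.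

Which partner gives electrons? Partner A has given up 0.38 e of charge at the transition state. I check this on one atom: the path opens with Se9 with a charge of 0.14 e at the reactant end of the path, and the saddle point has Se9 with a charge of 0.42 e at the transition state.

Now the energies. What follows is electronic energy at ωB97M-V/def2-TZVP on geometries from B3LYP-D3(BJ)/def2-SVP in the gas phase, with each barrier counted from the complex of the two partners, wherever nothing else is named. What does it cost to bend each partner into shape? In the calculation, the electronic distortion energy of partner B at B3LYP-D3(BJ)/def2-SVP in the gas phase, 19.6 kcal/mol, is larger than that of partner A, 0.4 kcal/mol. How high is the barrier? The calculation gives an 18.1 kcal/mol barrier in electronic energy above the complex of the two partners at ωB97M-V/def2-TZVP//B3LYP-D3(BJ)/def2-SVP in the gas phase. Where does the step end? The computed path closes with a reaction energy of -41.5 kcal/mol in electronic energy between the minima at the two ends of the path at ωB97M-V/def2-TZVP//B3LYP-D3(BJ)/def2-SVP in the gas phase.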